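Which bonds have to be made and broken in `Brc1ccc(C[C:1]#[CH:3])cc1.C[B:2](Cl)[Cl:9]>>C[B:2](Cl)/[C:1](Cc1ccc(Br)cc1)=[CH:3]\[Cl:9]`?

C1-B2 and C3-Cl9 have to be made, and B2-Cl9 has to be broken. As drawn, from left to right, this step is a haloboration of an alkyne, boron and the halogen adding to one side over four centres.

Let us take the left side molecule by molecule. One molecule is a terminal alkyne: C1 and C3 are joined by a triple bond, C3 carries one hydrogen, and C1 carries a methylene group that links it to a benzene ring. That ring holds a bromine atom para to the methylene group. The other molecule is a borane: B2 carries a methyl group and two chlorine atoms, and one of these chlorines is Cl9.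

On the right stands a single molecule, an alkene with boron on one carbon and chlorine on the other. C1 is bonded to B2, to the methylene group and to C3. C3 is bonded to Cl9, to its hydrogen and to C1. Cl9 passes from B2 to C3. C1-C3, a triple bond on the left, stands as a double bond on the right. B2 holds the methyl group, the other chlorine and C1. B2 and Cl9 stand on the same side of that double bond, as drawn.

Reaction energies are differences between the separate, relaxed molecules of the two sides; the energies are electronic, in the gas phase; the geometries come from B3LYP-D3(BJ)/def2-SVP and stay the same at both levels. The reaction energy of this step is -19.4 kcal/mol at B3LYP-D3(BJ)/def2-SVP, -15.5 kcal/mol at ωB97M-V/def2-TZVP: a shift of +3.9 kcal/mol. For this class (62 counted steps), the median shift is +3.8 kcal/mol and eight of ten fall between +2.6 kcal/mol and +4.3 kcal/mol; this step, one of those counted, lies inside that span. On a further step of the class, add 3.8 kcal/mol to the value at B3LYP-D3(BJ)/def2-SVP, and the result estimates that step's reaction energy at ωB97M-V/def2-TZVP, give or take 1.2 kcal/mol, as far as that span reaches from the median; what the margin covers is the shift's spread among the counted steps, not the error of either level. Applied to this step, the rule turns -19.4 kcal/mol into -15.6 kcal/mol (plus 3.8 kcal/mol), where ωB97M-V/def2-TZVP gives -15.5 kcal/mol; the two values lie 0.1 kcal/mol apart, inside the margin.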